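Start with the drawing, `C[C:6]#[C:5][C:4](C)(C)[O:8][S:9]C>>C[C:6](=[C:5]=[C:4](C)C)[S@:9](C)=[O:8]`. On the left, C4 carries two methyl groups and O8, and O8 is joined to S9, which carries a methyl group of its own. C4 is attached to C5, and C5 is joined by the triple bond to C6, which also carries a methyl group. On the right, S9 sits on C6 and O8 sits on S9 alone.

The step drawn here, read from left to right, is a [2,3]-sigmatropic rearrangement of a propargylic sulfenate to an allenyl sulfoxide.

Reading the two sides against each other, C6-S9 forms and C4-O8 breaks. C5-C4 rises to a double bond, O8-S9 rises to a double bond, and the triple bond C6-C5 is drawn as a double bond on the right. C4, C5, C6, S9 and O8 make up the ring of five atoms at the transition state.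

How high is the saddle point between these two structures? Does that height stay the same from one kind of energy to the next? How far do other levels move it, and how far does solvent?

To have one reference, unless the sentence names something else, read every energy as electronic energy at ωB97M-V/def2-TZVP on geometries from B3LYP-D3(BJ)/def2-SVP in the gas phase and every barrier as measured from the minimum at the reactant end of the path. The calculation puts the saddle point at a barrier of 22.4 kcal/mol in electronic energy above the minimum at the reactant end of the path at ωB97M-V/def2-TZVP//B3LYP-D3(BJ)/def2-SVP in the gas phase.

Now the same saddle point in other kinds of energy, taken one at a time. The next entry is a barrier of 21.1 kcal/mol in electronic energy with zero-point energy above the minimum at the reactant end of the path at ωB97M-V/def2-TZVP//B3LYP-D3(BJ)/def2-SVP in the gas phase. Then comes a barrier of 20.8 kcal/mol in enthalpy above the minimum at the reactant end of the path at ωB97M-V/def2-TZVP//B3LYP-D3(BJ)/def2-SVP in the gas phase. The step onward brings a barrier of 22.2 kcal/mol in free energy (harmonic, 1 atm) above the minimum at the reactant end of the path at ωB97M-V/def2-TZVP//B3LYP-D3(BJ)/def2-SVP in the gas phase.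

The treatment of low modes after Grimme gives each vibration an entropy between that of a harmonic oscillator and that of a free rotor, closer to the rotor the softer the vibration, while zero-point energy and enthalpy stay harmonic. With that treatment the saddle point stands at a barrier of 21.4 kcal/mol in free energy (low modes after Grimme, 1 atm) above the minimum at the reactant end of the path at ωB97M-V/def2-TZVP//B3LYP-D3(BJ)/def2-SVP in the gas phase. Turning to the other standard state, the calculation has a barrier of 22.2 kcal/mol in free energy (harmonic, 1 M) above the minimum at the reactant end of the path at ωB97M-V/def2-TZVP//B3LYP-D3(BJ)/def2-SVP in the gas phase. Beside it stands a barrier of 21.4 kcal/mol in free energy (low modes after Grimme, 1 M) above the minimum at the reactant end of the path at ωB97M-V/def2-TZVP//B3LYP-D3(BJ)/def2-SVP in the gas phase.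

Next, the method, with the structures left as they are: on the geometries optimised at B3LYP-D3(BJ)/def2-SVP, the saddle point's and those of the minima on both sides, the barrier in electronic energy above the minimum at the reactant end of the path in the gas phase comes to 19.7 kcal/mol at B3LYP-D3(BJ)/def2-SVP, 20.9 kcal/mol at B3LYP/6-31G(d), 15.8 kcal/mol at PBE0-D3(BJ)/def2-TZVP, 24.6 kcal/mol at ωB97X-D/6-311+G(d,p) and 22.4 kcal/mol at ωB97M-V/def2-TZVP. Taking each against the level of the geometries, going from B3LYP-D3(BJ)/def2-SVP to B3LYP/6-31G(d)//B3LYP-D3(BJ)/def2-SVP, in electronic energy in the gas phase, raises the barrier, counted from the minimum at the reactant end of the path, by 1.2 kcal/mol. In the same way, going from B3LYP-D3(BJ)/def2-SVP to PBE0-D3(BJ)/def2-TZVP//B3LYP-D3(BJ)/def2-SVP, in electronic energy in the gas phase, lowers the barrier, counted from the minimum at the reactant end of the path, by 3.9 kcal/mol. For the remaining comparison, going from B3LYP-D3(BJ)/def2-SVP to ωB97X-D/6-311+G(d,p)//B3LYP-D3(BJ)/def2-SVP, in electronic energy in the gas phase, raises the barrier, counted from the minimum at the reactant end of the path, by 4.9 kcal/mol.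

Solvent comes last: the barrier, counted from the minimum at the reactant end of the path, moves by 0.4 kcal/mol on the way from the gas phase into a conductor-like polarizable continuum model of acetonitrile, at B3LYP-D3(BJ)/def2-SVP, in electronic energy: the two values count as about the same. With the second model, the barrier, counted from the minimum at the reactant end of the path, moves by 0.3 kcal/mol on the way from the gas phase into the SMD (solvation model based on density) continuum model of acetonitrile, at B3LYP-D3(BJ)/def2-SVP, in electronic energy: the two values count as about the same. For the other solvent, the barrier, counted from the minimum at the reactant end of the path, moves by 0.2 kcal/mol on the way from the gas phase into a conductor-like polarizable continuum model of toluene, at B3LYP-D3(BJ)/def2-SVP, in electronic energy: the two values count as about the same. With its second model, the barrier, counted from the minimum at the reactant end of the path, moves by 0.0 kcal/mol on the way from the gas phase into the SMD (solvation model based on density) continuum model of toluene, at B3LYP-D3(BJ)/def2-SVP, in electronic energy: the two values count as about the same.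

The step ends on a 0.4 kcal/mol reaction energy in electronic energy between the minima at the two ends of the path at ωB97M-V/def2-TZVP//B3LYP-D3(BJ)/def2-SVP in the gas phase. It also carries an 8.5 kcal/mol reaction energy in electronic energy between the minima at the two ends of the path at B3LYP-D3(BJ)/def2-SVP in the gas phase.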